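`C[C:1](=[O:2])[CH:8]=[C:10]=[O:3].FC(F)(F)[C:7]#[CH:9]>>C[c:1]1[o:2][cH:9][c:7](C(F)(F)F)[c:10](=[O:3])[cH:8]1`

`FC(F)(F)[C:1]([CH:8]=[C:10]=[O:3])=[O:2].FC(F)(F)[C:7]#[CH:9]>>FC(F)(F)[c:1]1[cH:8][c:10](=[O:3])[c:7](C(F)(F)F)[cH:9][o:2]1`

The two reactions shown share their class: either one, taken from left to right as drawn, is a [4+2] cycloaddition of an alpha-oxoketene with an alkyne to a 4H-pyran-4-one.

The methyl member and the trifluoromethyl member start from the same alkyne, with a trifluoromethyl group on C7 and a hydrogen on C9. In both, that alkyne meets an alpha-oxoketene with the same backbone: O2 double-bonded to C1, C1 single-bonded to C8, C8 double-bonded to C10, and C10 double-bonded to O3. So each left-hand side holds two separate molecules. Each right-hand side is a single molecule, a six-membered ring with one oxygen in it and a carbonyl group on it. Read round that ring, the atoms are O2, C9, C7, C10, C8 and C1, and O3 stands on C10 as the carbonyl oxygen. Two new bonds close the ring in both members: O2-C9 forms and C10-C7 forms. No pair of atoms bonded on the left-hand side comes apart. Written with localised bonds, the ring shows the other changes. O2-C1 drops to a single bond. C8-C10 drops to a single bond. C1-C8 rises to a double bond. C9-C7 is a triple bond on the left-hand side and a double bond on the right-hand side.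

The one group that is changed sits on C1: a methyl group in the methyl member, a trifluoromethyl group in the trifluoromethyl member. On the left-hand side it stands on the carbonyl carbon of the alpha-oxoketene; on the right-hand side it stands on the ring carbon between O2 and C8. On both sides it is attached directly to C1, an atom whose bonds change, and C1 is the neighbour of O2, the atom that takes up the new bond to C9.

Which member has the lower, that is the more negative, reaction energy is said only for differences above 1.0 kcal/mol; for both members the reaction energy is taken between the separate, relaxed molecules of the two sides, right-hand side less left-hand side; the four numbers rest on the structures optimised at B3LYP-D3(BJ)/def2-SVP, on which the harmonic frequencies are computed at the same level; neither the level nor the medium changes: each number is a reaction energy at B3LYP-D3(BJ)/def2-SVP in the gas phase; in the zero-point-corrected energy each molecule's electronic energy is raised by the zero-point energy of its harmonic vibrations.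

In electronic energy the reaction energy of the methyl member is -68.6 kcal/mol and that of the trifluoromethyl member -66.5 kcal/mol; the methyl member's reaction energy is the lower of the two, by 2.1 kcal/mol.

In the zero-point-corrected energy, -62.9 kcal/mol is computed as the reaction energy of the methyl member, -61.1 kcal/mol as that of the trifluoromethyl member; the methyl member's reaction energy is the lower of the two, by 1.8 kcal/mol.

The difference, the trifluoromethyl member's reaction energy less the methyl member's, is what a formal exchange would cost or give: the trifluoromethyl member's reaction forwards together with the methyl member's backwards.

As the kind of energy changes, the methyl member's reaction energy shifts by +5.7 kcal/mol, the trifluoromethyl member's by +5.4 kcal/mol; the difference between the two changes by 0.3 kcal/mol, from +2.1 kcal/mol to +1.8 kcal/mol.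

For this class the count runs over 335 pairs, which draw on 231 reactions: the median sizes are 5.6 kcal/mol for the shift of a reaction energy and 0.1 kcal/mol for the change of a difference; in eight pairs out of ten the change stays at 0.3 kcal/mol or less; a lower member can be named in electronic energy in 218 pairs: in the zero-point-corrected energy the same member is lower in 215, the other in none, and the call is too close in 3; this pair was itself counted for the class.

For one more pair from the class, the difference in the zero-point-corrected energy can be put equal to the one in electronic energy, a rule that is off by 0.3 kcal/mol or less eight times out of ten; the ranking is kept in 215 of 218 ranked pairs; one reaction energy alone shifts by 5.6 kcal/mol in the median, at least double the 0.1 kcal/mol of a difference; the 0.3 kcal/mol reflects how the differences scatter, not how accurate the harmonic treatment is.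

This pair's own difference changes by 0.3 kcal/mol between the two settings, within the rule's 0.3 kcal/mol; and the methyl member keeps the lower reaction energy from electronic energy to the zero-point-corrected energy.

How often such an estimate holds was counted on some computed cases of the class; for further cases it may hold less often.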